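At the reactant end of the path, before any bond has started to change, there is one neutral molecule: a saturated five-membered ring built from two carbon atoms and three oxygen atoms. The reaction as drawn is `COC[C@@:1]1(C)[O:4][O:6][O:5][CH2:7]1>>[O:5]=[CH2:7].COC/[C:1](C)=[O+:4]\[O-:6]`. The step drawn here, read from left to right, is a cycloreversion of a primary ozonide to a carbonyl oxide and a carbonyl compound.

In the ring of `COC[C@:1]1(C)[CH2:7][O:5][O:6][O:4]1`, the three oxygens O4, O6 and O5 run in a row with O6 in the middle, O4 attached to C1 and O5 attached to C7, and C1 and C7 are directly bonded to each other. The two ring carbons differ as drawn. C1 bears a methyl group and a methoxymethyl group, and with O4 and C7 these make four different substituents, so C1 is a stereocentre. The methoxymethyl group joins C1 through its methylene carbon, which carries the ether oxygen, and that oxygen carries a methyl group. C7 is a methylene end, with two hydrogens and no other substituent.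

Two bonds break in this step: C1-C7, the only carbon-carbon bond of the ring, and O6-O5, one of its two oxygen-oxygen bonds. The other oxygen-oxygen bond of the ring stays in place and ends up inside the carbonyl oxide. No bond forms between atoms that start apart. C1-O4 rises to a double bond, and O5-C7 rises to a double bond.

C7 and O5 leave as formaldehyde, `C=O`, whose carbon carries just its two hydrogens. The other fragment, `COC/[C:1](C)=[O+:4]\[O-:6]`, holds C1, O4 and O6. The substituted carbon therefore ends up in the carbonyl oxide and the methylene carbon in the carbonyl compound. C1 keeps its methyl and methoxymethyl groups, has three neighbours and is a stereocentre no longer. O4 bears the formal positive charge, and O6, at the end of the chain, bears the formal negative charge. As drawn, the one ring molecule has become two open molecules, each neutral overall.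

Counted from the minimum at the reactant end of the path, the energies are electronic, at B3LYP-D3(BJ)/def2-SVP in the gas phase; how far a bond has come is measured by the share made of its change in Wiberg bond order from end to end of the path. The step has a barrier of 15.5 kcal/mol and a reaction energy of -5.5 kcal/mol. The saddle point has C1-C7 at 1.86 Å (bond order 0.53) and O6-O5 at 2.09 Å (bond order 0.35). There the two breaking bonds have come 54% of their way on the mean; in its class, 32 steps computed alike, the median is 54% and eight of ten lie between 53% and 58%: this step lies at that median. These steps split at their median reaction energy, -10.1 kcal/mol: the more downhill half has its saddle points at a median of 54%, the other half at 56%: in this class the bonds have come less far at the saddle points of the more downhill steps; this step is of the less downhill half. Taken class by class, 87 classes computed alike: the classes' saddle points lie at a median of 27% in the third with the most downhill median reaction energies (-107.9 kcal/mol to -31.5 kcal/mol), 39% in the middle third, 51% in the third at the uphill end (-9.5 kcal/mol to +39.7 kcal/mol); this step's class, at -10.1 kcal/mol, belongs to the middle third; for related steps textbooks know this direction, the more downhill the earlier the saddle point, as the Hammond postulate. Over the steps of this step's class the bond in C1-C7's place is the further along at the saddle point in 0 of every 100, the one in O6-O5's place in 91; in 9 the two are level or no call can be made; in this step O6-O5 is the further along.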